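`CCC(=O)[C:8]1=[CH:9][CH:4]=[CH:3][C@@H:5]1[SiH3:2]`

I look at the drawing first. A silyl group sits on C5, and C5 also carries a hydrogen. Next to C5 stands C8, which bears the propanoyl group. On the other side of C5 stands C3, a ring carbon with a double bond to C4. The ring has five carbons. The step as drawn is `CCC(=O)[C:8]1=[CH:9][CH:4]=[CH:3][C@@H:5]1[SiH3:2]>>CCC(=O)[C:8]1=[CH:5][C@@H:3]([SiH3:2])[CH:4]=[CH:9]1`.

I name it now. As drawn, from left to right, this step is a [1,5]-sigmatropic shift of a silyl group around a cyclopentadiene ring. Si2-C3 forms and Si2-C5 breaks. C5-C8 rises to a double bond, and so does C4-C9. C3-C4 drops to a single bond, and so does C9-C8. The propanoyl group stays on C8.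

How high should this be? The forecaster reasoned that silicon was a good migrating group here. Its large and diffuse orbitals should bridge two carbons at once. The carbon-silicon bond was thought to be weak and polarizable. The carbonyl on C8 should ease the climb a little. The barrier should stay below what a hydrogen shift on the same ring would need.

And the two ends? The forecaster reasoned that both isomers kept full conjugation. It thought the acyl group would sit more easily at the internal diene position. The product should then lie a little below the reactant.

Now I need a convention. Energies are given in electronic energy at ωB97M-V/def2-TZVP//B3LYP-D3(BJ)/def2-SVP in the gas phase, unless something else is named, and a barrier is counted from the reactant at its lowest located minimum. I start from the bare saddle point and write down a barrier in electronic energy above the reactant at its lowest located minimum at ωB97M-V/def2-TZVP//B3LYP-D3(BJ)/def2-SVP in the gas phase that comes to 13.8 kcal/mol. On the height of this climb, the blind forecast of 13.0 kcal/mol for the barrier in electronic energy above the reactant at its lowest located minimum at ωB97M-V/def2-TZVP//B3LYP-D3(BJ)/def2-SVP in the gas phase came out 0.8 kcal/mol too low, which counts as a hit.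

I move to the next kind of energy. Zero-point energy is the vibrational energy a molecule keeps even in its lowest vibrational state. With it included, I get a barrier in electronic energy with zero-point energy above the reactant at its lowest located minimum at ωB97M-V/def2-TZVP//B3LYP-D3(BJ)/def2-SVP in the gas phase that comes to 13.7 kcal/mol. Enthalpy brings a barrier in enthalpy above the reactant at its lowest located minimum at ωB97M-V/def2-TZVP//B3LYP-D3(BJ)/def2-SVP in the gas phase that comes to 13.3 kcal/mol. Free energy brings a barrier in free energy (harmonic, 1 atm) above the reactant at its lowest located minimum at ωB97M-V/def2-TZVP//B3LYP-D3(BJ)/def2-SVP in the gas phase that comes to 14.3 kcal/mol. Treating the low modes differently, I get a barrier in free energy (low modes after Grimme, 1 atm) above the reactant at its lowest located minimum at ωB97M-V/def2-TZVP//B3LYP-D3(BJ)/def2-SVP in the gas phase that comes to 14.3 kcal/mol. Changing the standard state, I get a barrier in free energy (harmonic, 1 M) above the reactant at its lowest located minimum at ωB97M-V/def2-TZVP//B3LYP-D3(BJ)/def2-SVP in the gas phase that comes to 14.3 kcal/mol. With both changes, I get a barrier in free energy (low modes after Grimme, 1 M) above the reactant at its lowest located minimum at ωB97M-V/def2-TZVP//B3LYP-D3(BJ)/def2-SVP in the gas phase that comes to 14.3 kcal/mol.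

Now I swap the level. Keeping the structures of the saddle point and of the minima on both sides as B3LYP-D3(BJ)/def2-SVP gave them, the barrier in electronic energy above the reactant at its lowest located minimum in the gas phase is 16.3 kcal/mol at B3LYP-D3(BJ)/def2-SVP, 13.6 kcal/mol at M06-2X/6-311+G(d,p), 13.8 kcal/mol at M06-2X/6-31G(d), 13.0 kcal/mol at M06-2X/def2-TZVP and 13.8 kcal/mol at ωB97M-V/def2-TZVP. I go through the shifts in turn. Set against B3LYP-D3(BJ)/def2-SVP, M06-2X/6-31G(d)//B3LYP-D3(BJ)/def2-SVP lowers the barrier, counted from the reactant at its lowest located minimum, by 2.5 kcal/mol, both in electronic energy in the gas phase. Next, set against B3LYP-D3(BJ)/def2-SVP, M06-2X/6-311+G(d,p)//B3LYP-D3(BJ)/def2-SVP lowers the barrier, counted from the reactant at its lowest located minimum, by 2.7 kcal/mol, both in electronic energy in the gas phase. Then, set against B3LYP-D3(BJ)/def2-SVP, M06-2X/def2-TZVP//B3LYP-D3(BJ)/def2-SVP lowers the barrier, counted from the reactant at its lowest located minimum, by 3.3 kcal/mol, both in electronic energy in the gas phase.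

I add the continuum media last. Going from the gas phase to a conductor-like polarizable continuum model of acetonitrile at B3LYP-D3(BJ)/def2-SVP, in electronic energy, moves the barrier, counted from the reactant at its lowest located minimum, by 0.8 kcal/mol, which counts as about the same. Next, going from the gas phase to the SMD (solvation model based on density) continuum model of acetonitrile at B3LYP-D3(BJ)/def2-SVP, in electronic energy, moves the barrier, counted from the reactant at its lowest located minimum, by 0.7 kcal/mol, which counts as about the same. Then, going from the gas phase to a conductor-like polarizable continuum model of toluene at B3LYP-D3(BJ)/def2-SVP, in electronic energy, moves the barrier, counted from the reactant at its lowest located minimum, by 0.5 kcal/mol, which counts as about the same. Finally, going from the gas phase to the SMD (solvation model based on density) continuum model of toluene at B3LYP-D3(BJ)/def2-SVP, in electronic energy, moves the barrier, counted from the reactant at its lowest located minimum, by 0.3 kcal/mol, which counts as about the same.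

Where does the step lead? I write down a 2.8 kcal/mol reaction energy in electronic energy between the minima at the two ends of the path at ωB97M-V/def2-TZVP//B3LYP-D3(BJ)/def2-SVP in the gas phase. I also note a 3.9 kcal/mol reaction energy in electronic energy between the minima at the two ends of the path at B3LYP-D3(BJ)/def2-SVP in the gas phase. The calculation adds a 2.5 kcal/mol reaction energy in electronic energy between the separate, relaxed molecules of the two sides at ωB97M-V/def2-TZVP//B3LYP-D3(BJ)/def2-SVP in the gas phase. The blind forecast of -2.0 kcal/mol for the reaction energy in electronic energy between the separate, relaxed molecules of the two sides at ωB97M-V/def2-TZVP//B3LYP-D3(BJ)/def2-SVP in the gas phase came out 4.5 kcal/mol too low.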